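Let us start from what is drawn. On the diene `[CH2:5]=[CH:8][C:1](=[CH2:6])F` the fluorine sits on C1, an inner carbon, and the two methylene ends are C5 and C6. On the other molecule, `[CH2:4]=[C:3]1CCOC1=O`, the exocyclic methylene is C4, and C3 is a ring carbon of the five-membered lactone, right next to the carbonyl carbon. Two bonds form, C5-C3 and C6-C4. C8-C1 rises to a double bond, while C5-C8, C1-C6 and C3-C4 drop to single bonds. C3 becomes the spiro carbon of `O=C1OCC[C@@]12CC=C(F)CC2`. At the transition state the reacting atoms form a ring of six, and the approach is endo.

What would we say with no computer at hand? The forecaster reasoned that a roughly neutral diene and a double bond conjugated with a carbonyl should be a moderately favourable pairing. It thought that making C3 quaternary would cost something at the saddle point, and that the diene would pay a small price to reach its reactive shape. The barrier was therefore expected to lie somewhat above that of the unsubstituted parent pair. For the reaction energy the forecaster argued that trading two pi bonds for two sigma bonds should release a great deal, and that the spiro centre would take a little of it back.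

Now we need a convention: energies are given in electronic energy at ωB97M-V/def2-TZVP//B3LYP-D3(BJ)/def2-SVP in the gas phase, unless something else is named, and a barrier is counted from the separated molecules. For our saddle point the calculation gives a 19.2 kcal/mol barrier in electronic energy above the separated molecules at ωB97M-V/def2-TZVP//B3LYP-D3(BJ)/def2-SVP in the gas phase. On the height of the climb, the blind forecast of 22.0 kcal/mol for the barrier in electronic energy above the separated molecules at ωB97M-V/def2-TZVP//B3LYP-D3(BJ)/def2-SVP in the gas phase was 2.8 kcal/mol too high. The other side of the path lies at a -48.3 kcal/mol reaction energy in electronic energy between the separate, relaxed molecules of the two sides at ωB97M-V/def2-TZVP//B3LYP-D3(BJ)/def2-SVP in the gas phase. The blind forecast of -39.0 kcal/mol for the reaction energy in electronic energy between the separate, relaxed molecules of the two sides at ωB97M-V/def2-TZVP//B3LYP-D3(BJ)/def2-SVP in the gas phase was 9.3 kcal/mol too high.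

From where do we count? The two molecules can form a complex, and starting there we find a 21.9 kcal/mol barrier in electronic energy above the complex of the two partners at ωB97M-V/def2-TZVP//B3LYP-D3(BJ)/def2-SVP in the gas phase. At the geometry's own level, counted from the complex of the two partners the barrier in electronic energy at B3LYP-D3(BJ)/def2-SVP in the gas phase is 4.3 kcal/mol higher than counted from the separated molecules. The depth of the complex is no sharp number here: in a double-zeta basis close partners borrow each other's basis functions, and that lowers both the complex and the transition state by a few kcal/mol against the separated molecules.

Next we keep the geometries and change the level: the barrier in electronic energy above the separated molecules in the gas phase, always with the saddle point and the minima on both sides as optimised at B3LYP-D3(BJ)/def2-SVP, comes to 12.1 kcal/mol at B3LYP-D3(BJ)/def2-SVP, 15.8 kcal/mol at B3LYP-D3(BJ)/def2-TZVP, 15.0 kcal/mol at M06-2X/6-31G(d), 16.1 kcal/mol at ωB97X-D/def2-SVP and 19.2 kcal/mol at ωB97M-V/def2-TZVP. Against the geometry's own level, in electronic energy in the gas phase, the change from B3LYP-D3(BJ)/def2-SVP to B3LYP-D3(BJ)/def2-TZVP//B3LYP-D3(BJ)/def2-SVP raises the barrier, counted from the separated molecules, by 3.7 kcal/mol. Likewise, in electronic energy in the gas phase, the change from B3LYP-D3(BJ)/def2-SVP to M06-2X/6-31G(d)//B3LYP-D3(BJ)/def2-SVP raises the barrier, counted from the separated molecules, by 2.9 kcal/mol, and in electronic energy in the gas phase, the change from B3LYP-D3(BJ)/def2-SVP to ωB97X-D/def2-SVP//B3LYP-D3(BJ)/def2-SVP raises the barrier, counted from the separated molecules, by 4.0 kcal/mol.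

The medium comes at the end. For toluene, going from the gas phase to the SMD (solvation model based on density) continuum model of toluene at B3LYP-D3(BJ)/def2-SVP, in electronic energy, moves the barrier, counted from the separated molecules, by 0.3 kcal/mol, which counts as about the same. For acetonitrile, going from the gas phase to the SMD (solvation model based on density) continuum model of acetonitrile at B3LYP-D3(BJ)/def2-SVP, in electronic energy, lowers the barrier, counted from the separated molecules, by 1.3 kcal/mol.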